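Let us put the whole thing on the board and take our time with it: `CO[C:6](=[CH2:3])[O:4][CH2:9][C:2]#[C:1]c1ccco1>>CO[C:6]([CH2:3][C:1](c1ccco1)=[C:2]=[CH2:9])=[O:4]`. The forecaster thought at once of one cyclic shift: six atoms, C3, C6, O4, C9, C2 and C1, would stand in a single array while the pi bonds moved around it.

As drawn, from left to right, this step is a propargyl Claisen-type [3,3]-sigmatropic rearrangement to an allene.

Now we read the drawing, atom by atom. On the left, C6 carries the methoxy group and O4, and a double bond joins it to the methylene end C3. O4 is joined to the methylene C9, C9 is joined to C2, and a triple bond ties C2 to C1, which bears the furan ring. That ring has five ring atoms and looks the same on both sides of the arrow. On the right, C3 is bonded to C1, C6 is the carbon of a methyl ester with O4 as its carbonyl oxygen, and C1, C2 and C9 make up an allene. So C3-C1 forms and O4-C9 breaks. In the same step C6-O4 rises to a double bond, C3-C6 drops to a single bond, C9-C2 rises to a double bond, and C2-C1 drops to a double bond.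

With that drawn, we can follow the forecaster's argument. The forecaster reasoned that the new ester carbonyl should strongly stabilise the product. The forecaster expected the furan ring to gain from conjugation with the new allene as well. Both effects would make the step clearly exothermic, and the forecaster reasoned that this would hold the barrier down. The forecaster thought that closing onto an sp carbon and making an allene should cost slightly over the simple allyl case, but it judged that the donor-accelerated ketene acetal would make up for that. The forecaster reasoned, mistakenly, that the lone pair of the methoxy group on C6 would stabilise positive charge as O4 began to leave C9; any positive charge from that cleavage would fall on the propargyl fragment, not on the enolate-like fragment that carries the methoxy group. From that mistaken premise it reasoned that O4-C9 could stretch further at the transition state. The forecaster pictured a transition state central along the path. The forecaster guessed a figure for the barrier, and it guessed one for each of the two changing distances.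

Let us turn to the energies, and fix our terms on the board: unless something else is named, barriers are counted from the minimum at the reactant end of the path and given in electronic energy, in the gas phase, at ωB97M-V/def2-TZVP//B3LYP-D3(BJ)/def2-SVP. We begin with the whole step, where the calculation gives a -42.0 kcal/mol reaction energy at ωB97M-V/def2-TZVP//B3LYP-D3(BJ)/def2-SVP in the gas phase, in electronic energy, between the minima at the two ends of the path. Now for the height of the climb, and the computed path has a 22.2 kcal/mol barrier at ωB97M-V/def2-TZVP//B3LYP-D3(BJ)/def2-SVP in the gas phase, in electronic energy, above the minimum at the reactant end of the path. The blind forecast of 26.0 kcal/mol for the barrier in electronic energy above the minimum at the reactant end of the path at ωB97M-V/def2-TZVP//B3LYP-D3(BJ)/def2-SVP in the gas phase was 3.8 kcal/mol too high.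

We go next to the structure at the top of that climb, which carries a single imaginary frequency of 476i cm-1. Take the new bond and its destination, C3-C1 at 1.52 Å at the product end of the path. The saddle point has C3-C1 at 2.24 Å at the transition state. The forecast of 2.25 Å for C3-C1 was 0.01 Å too long, which counts as a hit.

Over to the other side of the ring, where the bond to be broken starts as O4-C9 at 1.43 Å at the reactant end of the path. The optimised saddle point has O4-C9 at 1.69 Å at the transition state. The forecast of 2.05 Å for O4-C9 was 0.36 Å too long.

Distances are one way of looking at this structure, and electrons are another. By bond order is meant the Wiberg bond order in the IAO basis, by charge the IAO charge, at B3LYP-D3(BJ)/def2-SVP. For the bond being made and the bond being broken we write down a C3-C1 bond order of 0.30 at the transition state and an O4-C9 bond order of 0.60. Around the ring we can add a C6-O4 bond order of 1.26, a C9-C2 bond order of 1.30 and a C3-C6 bond order of 1.46. The link that carried the triple bond stands at a C2-C1 bond order of 2.32.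

Let us also note the charges on the atoms of the breaking bond. O4 has a charge of -0.36 e on O4 at the reactant end of the path, and then a charge of -0.41 e on O4 at the transition state. For C9 we note a charge of -0.05 e on C9 at the reactant end of the path, and then a charge of -0.09 e on C9 at the transition state.

How far along are the two bonds we circled? C3-C1 has made 31% of its change in bond order, and O4-C9 has made 34% of its change in bond order. At the transition state, O4-C9 and C3-C1 are about equally far along. On average the two forming and breaking bonds stand at 33% of their change in bond order at the transition state. The motion across the top comes next: C3-C1 makes up 50% of the stretching of the two forming and breaking bonds in the imaginary mode, and O4-C9 makes up 50% of the stretching of the two forming and breaking bonds in the imaginary mode. Along the path the bonds change in one stage.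

One question remains on the board: where on the path does this transition state stand? The blind forecast that the transition state would be central does not hold: this is an early transition state.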